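`CC[C:8]([CH:7]=[CH2:1])=[CH2:2].FC[CH:4]=[O:5]`

The ring of atoms in which the bonds change, as it stands at the saddle point, has six members: C1, C7, C8, C2, C4 and O5. They belong to the reaction `CC[C:8]([CH:7]=[CH2:1])=[CH2:2].FC[CH:4]=[O:5]>>CC[C:8]1=[CH:7][CH2:1][O:5][C@@H:4](CF)[CH2:2]1`. As drawn, from left to right, this step is a hetero-Diels-Alder reaction of a diene with a heterodienophile. The diene `[CH2:1]=[CH:7][C:8](=[CH2:2])CC` carries an ethyl group on C8, and its two methylene ends are C1 and C2. The second molecule, `[O:5]=[CH:4]CF`, carries a fluoromethyl group on C4, the carbon of its carbon-oxygen double bond. Two bonds form, C2-C4 and C1-O5. In the drawn product, O5 is bonded to C1 and C4; C8-C7 rises to a double bond, C2-C8 and C7-C1 drop to single bonds, and C4-O5 drops to a single bond. The transition state is exo.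

The saddle point and the minima on both sides were optimised at B3LYP-D3(BJ)/def2-SVP, the geometry's own level, and each other level named below is a single point on those geometries. How high is the barrier of this one saddle point, and how far does that number differ from one level to the next? What does the reaction energy come to at each level? The setting, unless another is named: electronic energy, B3LYP-D3(BJ)/def2-SVP, the gas phase, with a barrier measured from the separated molecules.

Begin with the two levels that keep the functional of the geometry and change its basis set. Set against B3LYP-D3(BJ)/def2-SVP, B3LYP-D3(BJ)/6-31G(d)//B3LYP-D3(BJ)/def2-SVP lowers the barrier, counted from the separated molecules, by 1.1 kcal/mol; both barriers are in electronic energy in the gas phase. Set against B3LYP-D3(BJ)/def2-SVP, B3LYP-D3(BJ)/def2-TZVP//B3LYP-D3(BJ)/def2-SVP raises the barrier, counted from the separated molecules, by 3.7 kcal/mol; both barriers are in electronic energy in the gas phase. Two further levels change functional and basis set at once. Set against B3LYP-D3(BJ)/def2-SVP, M06-2X/6-311+G(d,p)//B3LYP-D3(BJ)/def2-SVP raises the barrier, counted from the separated molecules, by 4.9 kcal/mol; both barriers are in electronic energy in the gas phase. Set against B3LYP-D3(BJ)/def2-SVP, ωB97X-D/def2-TZVP//B3LYP-D3(BJ)/def2-SVP raises the barrier, counted from the separated molecules, by 7.1 kcal/mol; both barriers are in electronic energy in the gas phase.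

Now the barriers themselves, in the same order of levels, with one further level among them. The barrier in electronic energy above the separated molecules in the gas phase, always with the saddle point and the minima on both sides as optimised at B3LYP-D3(BJ)/def2-SVP, comes to 16.5 kcal/mol at B3LYP-D3(BJ)/def2-SVP, 15.4 kcal/mol at B3LYP-D3(BJ)/6-31G(d), 20.2 kcal/mol at B3LYP-D3(BJ)/def2-TZVP, 21.4 kcal/mol at M06-2X/6-311+G(d,p), 17.5 kcal/mol at PBE0-D3(BJ)/def2-TZVP and 23.6 kcal/mol at ωB97X-D/def2-TZVP.

The reaction energies come in the same order, beginning with the geometry's own level. The step comes out with a -31.4 kcal/mol reaction energy in electronic energy between the separate, relaxed molecules of the two sides at B3LYP-D3(BJ)/def2-SVP in the gas phase. Next stands a -31.4 kcal/mol reaction energy in electronic energy between the separate, relaxed molecules of the two sides at B3LYP-D3(BJ)/6-31G(d)//B3LYP-D3(BJ)/def2-SVP in the gas phase. Then comes a -24.0 kcal/mol reaction energy in electronic energy between the separate, relaxed molecules of the two sides at B3LYP-D3(BJ)/def2-TZVP//B3LYP-D3(BJ)/def2-SVP in the gas phase. The calculation further gives a -32.3 kcal/mol reaction energy in electronic energy between the separate, relaxed molecules of the two sides at M06-2X/6-311+G(d,p)//B3LYP-D3(BJ)/def2-SVP in the gas phase. Beside it stands a -34.1 kcal/mol reaction energy in electronic energy between the separate, relaxed molecules of the two sides at PBE0-D3(BJ)/def2-TZVP//B3LYP-D3(BJ)/def2-SVP in the gas phase. The final entry is a -29.8 kcal/mol reaction energy in electronic energy between the separate, relaxed molecules of the two sides at ωB97X-D/def2-TZVP//B3LYP-D3(BJ)/def2-SVP in the gas phase.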